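`COc1cccc([C@:2]2(C)[CH2:4][CH:8]=[N:5]2)c1`

What does replacing the 3-methoxyphenyl group on C2 by an acetoxy group do to the reaction of this pair of molecules? Both reactions share the same ring, the same methyl group on C2 and the same bond changes, written out here for the 3-methoxyphenyl member: `COc1cccc([C@:2]2(C)[CH2:4][CH:8]=[N:5]2)c1>>COc1cccc(/[C:2](C)=[N:5]/[CH:8]=[CH2:4])c1`. The acetoxy member goes from `CC(=O)O[C@:2]1(C)[CH2:4][CH:8]=[N:5]1` to `[CH2:4]=[CH:8]/[N:5]=[C:2](\C)OC(C)=O`. The ring has four atoms, three carbons and one nitrogen. Reading the labels round it, C2 is bonded to C4 and N5, and C8 joins C4 to N5 through its double bond to nitrogen. In each member C4-C2 breaks, and the ring opens to a chain. C4-C8 rises to a double bond, N5-C2 rises to a double bond, and C8-N5 drops to a single bond. No hydrogen moves: C4 starts with two hydrogens and ends as the methylene end of the chain.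

One group differs. It stands directly on a reacting atom: C2, which loses its bond to C4 and takes on a double bond to N5. In one member C2 is bonded to a ring carbon of the 3-methoxyphenyl group, in the other to the oxygen of the acetoxy group. What does this one exchange do to the barrier? What does it do at the transition state, at the breaking bond and at C2? And where does each reaction end?

The level is ωB97M-V/def2-TZVP//B3LYP-D3(BJ)/def2-SVP in the gas phase, the energies are given in electronic energy and a barrier is counted from the reactant at its lowest located minimum, unless something else is named. On the barrier, from the acetoxy member to the 3-methoxyphenyl member the barrier in electronic energy above the reactant at its lowest located minimum at ωB97M-V/def2-TZVP//B3LYP-D3(BJ)/def2-SVP in the gas phase goes up by 2.0 kcal/mol, from 33.3 kcal/mol to 35.3 kcal/mol.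

Now the two transition states. The next bond to ask about is C4-C2, the one that breaks at the carbon bearing the group. Its other end, C4, is the atom that becomes the methylene end of the chain. Bond orders are Wiberg bond orders in the IAO basis and charges are IAO charges, at B3LYP-D3(BJ)/def2-SVP. The two members are about the same in the C4-C2 distance and the charge on C4, all at the transition state. Turning to C2, the atom that carries the exchanged group, the charge on C2 at the transition state of the 3-methoxyphenyl member, 0.19 e, is more negative than that at the transition state of the acetoxy member, 0.35 e. What of the position of each saddle point between reactant and product? The transition state is central in both members.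

Each chain ends with C2 double-bonded to N5 and C8 double-bonded to C4, with the methyl group and the varied group still on C2. At that end of the step, the reaction energy in electronic energy between the reactant and the product, each at its lowest located minimum at ωB97M-V/def2-TZVP//B3LYP-D3(BJ)/def2-SVP in the gas phase for the acetoxy member, -4.7 kcal/mol, and that for the 3-methoxyphenyl member, -5.4 kcal/mol, are about the same. A second pair of barriers stands beside the first: the barrier in electronic energy above the reactant at its lowest located minimum at B3LYP-D3(BJ)/def2-SVP in the gas phase for the acetoxy member, 28.8 kcal/mol, is lower than that for the 3-methoxyphenyl member, 30.3 kcal/mol.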